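Start with what you can read off the drawing: `COC(=O)[C:3](/[CH:4]=[N:7]/Cc1ccccc1)=[N+:2]=[N-:9]>>COC(=O)[c:3]1[cH:4][n:7](Cc2ccccc2)[n:9][n:2]1`. What sits on the reacting atoms? C3 bears the ester group and is bonded to the diazo nitrogen N2, and N9 is the terminal nitrogen of that diazo unit. C4 carries one hydrogen and links C3 to the imine nitrogen N7, which bears the benzyl group. The step drawn here, read from left to right, is a ring closure of an alpha-diazoimine to a 1,2,3-triazole.

The product has a five-membered ring. Which bonds must change to reach it? N7-N9 is the new bond, and it closes the ring. C4-C3 gains double-bond character, and N7-C4 and C3-N2 each drop to a single bond.

What would you expect from these structures alone? The forecaster reasoned that N7 would use its lone pair to reach N9. It reasoned that the cost should be mainly geometric. The ester group on C3 was thought to raise the barrier slightly and to leave N9 more electrophilic. The benzyl group on N7 should be a spectator that leaves the lone pair nucleophilic. The forecaster expected a low barrier, with some cost for locking the chain in place. It also expected a strongly downhill step, and it reasoned that the new bond should still be long at the barrier, well beyond its final single-bond length.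

Now go to the transition state. By bond order is meant the Wiberg bond order in the IAO basis, by charge the IAO charge, at B3LYP-D3(BJ)/def2-SVP. The saddle point has a single imaginary frequency of 153i cm-1. How far apart are the two nitrogens there? The optimised structure has an N7-N9 distance of 2.27 Å at the transition state, and the path ends at an N7-N9 distance of 1.36 Å at the product end of the path. On this distance, the blind forecast of 2.05 Å for N7-N9 at the transition state is 0.22 Å shorter than the calculated value.

How far has each bond come? The new bond stands at N7-N9 with a bond order of 0.31, and N7-N9 has made 22% of its change in bond order. Beside it you find C4-C3 with a bond order of 1.13, N7-C4 with a bond order of 1.78 and N2-N9 with a bond order of 2.25. This is an early transition state, and along the path the bonds change in one stage.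

How high is the climb? Note the convention here: what follows is free energy (harmonic, 1 M) at ωB97M-V/def2-TZVP on geometries from B3LYP-D3(BJ)/def2-SVP in the gas phase wherever nothing else is named, with each barrier counted from the reactant at its lowest located minimum. The calculation gives a 9.9 kcal/mol barrier in free energy (harmonic, 1 M) above the reactant at its lowest located minimum at ωB97M-V/def2-TZVP//B3LYP-D3(BJ)/def2-SVP in the gas phase. The blind forecast of 13.0 kcal/mol for the barrier in free energy (harmonic, 1 M) above the reactant at its lowest located minimum at ωB97M-V/def2-TZVP//B3LYP-D3(BJ)/def2-SVP in the gas phase lies 3.1 kcal/mol over the calculated value.

Where does the step end? The calculation places it at a reaction energy of -19.5 kcal/mol in free energy (harmonic, 1 M) between the separate, relaxed molecules of the two sides at ωB97M-V/def2-TZVP//B3LYP-D3(BJ)/def2-SVP in the gas phase.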